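A: The forecaster could see the structures, the two bonds that change and what was asked. It could see no calculated number. The step as drawn is `C(C[N:8](CC(N1N=CC[C@H]1C#N)=O)CCC[CH2:6][Br:7])Nc1ncc([N+]([O-])=O)cc1>>N1N(C(=O)C[N+:8]2([CH2:6]CCC2)CCNc2ccc([N+]([O-])=O)cn2)[C@@H](CC=1)C#N.[Br-:7]`.

B: What kind of step is it?

A: The change drawn is a ring closure in which an amine drives out bromide from its own chain.

B: What do the structures give you directly?

A: N8 carries the arm that ends in C6 and Br7. N8-C6 forms and C6-Br7 breaks. The product has a five-membered ring. Its N8 bears a formal positive charge, and bromide stands as a separate ion.

B: What would the forecaster count as the main cost?

A: The forecaster reasoned that a neutral molecule becomes an ion pair, and that this separation in the gas phase should be the main expense.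

B: And what should help?

A: The forecaster expected closure to five members to cost little, because only a few rotors would freeze. It expected the primary carbon C6 to be open to attack. It reasoned that the departing bromide would stay near the growing ammonium centre, and that the acidic amine hydrogen on the nitropyridine arm could reach over to it. It thought the amide carbonyl and the nitrile-bearing ring could add electrostatic help.

B: Against that?

A: It thought the adjacent acylmethyl group would reduce the nucleophilicity of N8. It expected the short tether to bend the angle at C6 away from straight. The forecaster judged that help and cost would leave one figure for the barrier.

B: And the two bonds?

A: The forecaster argued that charge separation in the gas phase would have to advance a good deal before bromide was stabilised. So it expected a transition state late with respect to the leaving group, with C6-Br7 stretched far beyond its normal length. It expected N8-C6 to be fairly advanced but clearly longer than a finished bond.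

B: Now the calculation.

A: The source of the energies and geometries is OrbMol v2, a neural network potential. The measure is gas-phase free energy (298 K, 1 atm, low modes treated after Grimme), from the minimum at the start of the path.

B: How high is the step?

A: The calculation yields a barrier of 30.6 kcal/mol. The blind guess of 24.0 kcal/mol for the barrier lies 6.6 kcal/mol under the calculated value. One initial conformer stands behind the barrier.

B: And the step overall?

A: It carries a reaction energy of 4.9 kcal/mol, from one end of the path to the other, with the products still together as an ion pair. Next come the bonds. GFN2-xTB yielded the Wiberg bond orders.

B: What does the saddle point have?

A: It has an N8-C6 bond order of 0.42 at the saddle point and a C6-Br7 bond order of 0.46.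

B: In lengths, starting with the forming bond?

A: Side by side, the optimised structures have N8-C6 measuring 1.52 Å at the product end and N8-C6 at 1.92 Å at the transition state. The guess of 2.05 Å for N8-C6 is 0.13 Å longer than the calculated value.

B: And the bond to bromide?

A: Here the computed structures have C6-Br7 measuring 1.95 Å at the reactant end of the path and C6-Br7 at 2.57 Å at the saddle point. The guess of 2.55 Å for C6-Br7 is 0.02 Å shorter than the calculated value. The potential mimics ωB97M-V with def2-TZVPD. The uphill reaction energy belongs to the gas phase. A polar solvent stabilises the ammonium and bromide ions, and there such a ring closure runs downhill.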